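Notes on this step, as drawn: `[H]/N=[C:7](/[C:9](C)=[N:5]\C)[NH:4]N>>C[N:5]([C:9](C)=[C:7]=N)[NH:4]N`.

At the reactant end of the path the molecule is `[H]/N=[C:7](/[C:9](C)=[N:5]\C)[NH:4]N`. Go round C7 on the drawing: it has three neighbours, the nitrogen that carries the hydrogen and is double-bonded to C7, then N4, then C9. N4 carries one hydrogen and a terminal amino nitrogen. C9 carries a methyl group and is double-bonded to N5, and N5 carries the second methyl group. Read in a row, the backbone to keep in mind is N4, C7, C9, N5.

Now the other side, `C[N:5]([C:9](C)=[C:7]=N)[NH:4]N`. N4, with its hydrogen and its amino nitrogen, sits on N5 there. N5 has three neighbours: its methyl group, C9 and N4. C9 keeps its methyl group and has a double bond to C7, and C7 has double bonds on both sides, to C9 and to the nitrogen with the hydrogen. Comparing the two drawings: N4-N5 forms and N4-C7 breaks. C7-C9 rises to a double bond, and C9-N5 drops to a single bond. At the transition state the reacting atoms form a ring of four atoms: N4, C7, C9 and N5.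

Open questions, for later me: where along the path does the transition state lie? How high does it stand? And do N4-N5 and N4-C7 change together, or one after the other?

Conventions for these notes come next. Barriers are counted from the minimum at the reactant end of the path; unless something else is named they are given in electronic energy, in the gas phase, at B3LYP-D3(BJ)/def2-SVP. Charges are IAO charges and bond orders are Wiberg bond orders in the IAO basis.

N4-N5 and N4-C7 are the two bonds to read at each stop on the path, beginning near the start of the stretch where the bonds change. 3% into the stretch of the path in which the bonds change, the electronic energy at B3LYP-D3(BJ)/def2-SVP in the gas phase stands at 54.1 kcal/mol above the minimum at the reactant end of the path; N4-N5 is 2.27 Å long (bond order 0.07), N4-C7 is 1.44 Å long (1.05).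

The next stop is the saddle point. Where does it lie? The transition state comes at 37% of the stretch of the path in which the bonds change, and judged by how far the bond changes have come, the transition state is central. What do the two bonds look like there? 37% into the stretch of the path in which the bonds change, the electronic energy at B3LYP-D3(BJ)/def2-SVP in the gas phase stands at 84.3 kcal/mol above the minimum at the reactant end of the path; N4-N5 is 1.78 Å long (bond order 0.63), N4-C7 is 1.58 Å long (0.78). The height of the saddle point comes out as a barrier of 84.3 kcal/mol in electronic energy above the minimum at the reactant end of the path at B3LYP-D3(BJ)/def2-SVP in the gas phase. Beside it goes a barrier of 88.0 kcal/mol in electronic energy above the minimum at the reactant end of the path at ωB97M-V/def2-TZVP//B3LYP-D3(BJ)/def2-SVP in the gas phase.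

Now the question of sequence. Along the path N4-C7 lags behind N4-N5. In the calculation, N4-N5 reaches half of its change at 32% of the stretch of the path in which the bonds change, and N4-C7 reaches half of its change at 56% of that stretch.

Then on to the product side of the saddle point, with the same two bonds in view. 75% into the stretch of the path in which the bonds change, the electronic energy at B3LYP-D3(BJ)/def2-SVP in the gas phase stands at 69.9 kcal/mol above the minimum at the reactant end of the path; N4-N5 is 1.52 Å long (bond order 0.90), N4-C7 is 1.95 Å long (0.27). Note that the point at 75% of that stretch is not the path's end: its energy stands 27.3 kcal/mol above the minimum at the product end of the path. The calculation gives a reaction energy of 42.6 kcal/mol in electronic energy between the minima at the two ends of the path at B3LYP-D3(BJ)/def2-SVP in the gas phase.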